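Start with what is drawn: `C[C:7](F)=[CH2:1].Fc1cc(F)cc([C:6](=[O:2])[O:9][OH:3])c1>>C[C@:7]1(F)[CH2:1][O:3]1.Fc1cc(F)cc([C:6]([OH:2])=[O:9])c1`. The alkene `[CH2:1]=[C:7](C)F` has a bare methylene end at C1, while C7 carries a methyl group and the fluorine. The peracid `[O:2]=[C:6]([O:9][OH:3])c1cc(F)cc(F)c1` has two fluorines on its ring, and that ring stays the same in both reactions. The chloro member swaps one atom: its alkene is `[CH2:1]=[C:7](C)Cl`, with chlorine in place of fluorine on C7. The changed group sits directly on an atom that gains a bond. O3 forms new bonds to C1 and to C7, O3-H3 and O3-O9 break, and H3-O2 forms.

From these structures the forecaster reasoned that fluorine would pull electron density out of the double bond through the sigma framework. It mistakenly thought that back-donation from the compact fluorine lone pairs, which is in fact the strongest among the halogens, would be weak. The fluoro alkene should then be the less nucleophilic partner for an electrophilic oxygen transfer. Chlorine would withdraw less by induction, and the forecaster wrongly supposed that chlorine's larger lone pairs would mix better with the pi system, though they overlap with it less well than fluorine's do. The forecaster expected the chloro alkene to have the lower barrier and guessed a size for the gap.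

The setting, unless another is named: electronic energy, ωB97M-V/def2-TZVP//B3LYP-D3(BJ)/def2-SVP, the gas phase; a barrier is measured from the separated molecules. The blind forecast that the chloro member would have the lower barrier does not hold: the barrier in electronic energy above the separated molecules at ωB97M-V/def2-TZVP//B3LYP-D3(BJ)/def2-SVP in the gas phase for the fluoro member, 22.3 kcal/mol, is lower than that for the chloro member, 23.8 kcal/mol. On the size of the gap, the blind forecast of 1.5 kcal/mol for the gap by which the chloro member would lie below the other, both barriers taken in electronic energy above the separated molecules at ωB97M-V/def2-TZVP//B3LYP-D3(BJ)/def2-SVP in the gas phase, came out 3.0 kcal/mol too large. For the two alkenes, the barrier in electronic energy above the separated molecules at ωB97M-V/def2-TZVP//B3LYP-D3(BJ)/def2-SVP in the gas phase of the fluoro member lies 1.5 kcal/mol below that of the chloro member.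

Now the transition states themselves, bond by bond. The charges are IAO charges and the bond orders are of Wiberg's kind, in the IAO basis, at B3LYP-D3(BJ)/def2-SVP. The transition state is early in both members. Laid next to each other, the two members are about the same in the share of its change in bond order that C1-O3 has made, the share of its change in bond order that C7-O3 has made, the share of its change in bond order that H3-O2 has made, the share of its change in bond order that O3-H3 has made, the share of its change in bond order that O3-O9 has made, the charge on O3, the charge on H3, the charge on O9 and the charge on O2, all at the transition state.

That leaves each member's own ordering of its bonds. The halogen stands on C7. The next bond to ask about is C7-O3. C1-O3 is further along than C7-O3 at the transition state of the chloro member, and at the transition state of the chloro member, O3-O9 is further along than C7-O3. Turning to the fluoro member, at the transition state of the fluoro member, O3-O9 is further along than C7-O3. Set against O3-H3, O3-O9 is further along than O3-H3 at the transition state of the fluoro member, and at the transition state of the chloro member, O3-H3 is less advanced than O3-O9. For the proton on its way across, H3-O2 and O3-H3 are about equally far along at the transition state of the chloro member. For C1-O3, the bond at the methylene end, C1-O3 is further along than O3-H3 at the transition state of the fluoro member, and C1-O3 is further along than O3-H3 at the transition state of the chloro member.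

Both steps end with the halogen still on C7, in the ring closed by C1 and O3. For the end of the step, the reaction energy in electronic energy between the separate, relaxed molecules of the two sides at ωB97M-V/def2-TZVP//B3LYP-D3(BJ)/def2-SVP in the gas phase for the chloro member, -51.4 kcal/mol, is higher than that for the fluoro member, -54.5 kcal/mol.

Back at the transition state, the two alkene carbons remain. At the carbon bearing the halogen, the charge on C7 at the transition state of the chloro member, 0.09 e, is more negative than that at the transition state of the fluoro member, 0.40 e. Over at the methylene end, the charge on C1 at the transition state of the chloro member, -0.19 e, is more positive than that at the transition state of the fluoro member, -0.24 e.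

And the barrier beside the charge on C1?

In this pair the lower barrier in electronic energy above the separated molecules at ωB97M-V/def2-TZVP//B3LYP-D3(BJ)/def2-SVP in the gas phase goes with the more negative charge on C1 at the transition state.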